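`C1CC1[C:9]([CH:3]=[CH2:4])=[CH2:2].FC[CH:8]=[O:6]`

A cyclopropyl group sits on C9 of `C1CC1[C:9]([CH:3]=[CH2:4])=[CH2:2]`, an inner carbon of a four-carbon chain with double bonds at C2-C9 and C3-C4. The terminal carbon C2 is bonded directly to C9, while the other terminal carbon, C4, is bonded to C3, which carries only hydrogen. The second molecule, `FC[CH:8]=[O:6]`, has a fluoromethyl group on its carbonyl carbon C8, and the double bond of that carbon runs to O6. Each end of the chain can bond to one end of the carbonyl group, and a ring of six atoms containing one oxygen then closes. C8-O6, C2-C9 and C3-C4 each drop to a single bond, and C9-C3 rises to a double bond.

The two ends can be paired in two ways. The meta pairing joins C2 to C8 and C4 to O6, as in `C1CC1[C:9]([CH:3]=[CH2:4])=[CH2:2].FC[CH:8]=[O:6]>>FC[C@H:8]1[CH2:2][C:9](C2CC2)=[CH:3][CH2:4][O:6]1`. The para pairing joins C4 to C8 and C2 to O6, as in `C1CC1[C:9]([CH:3]=[CH2:4])=[CH2:2].FC[CH:8]=[O:6]>>FC[C@H:8]1[CH2:4][CH:3]=[C:9](C2CC2)[CH2:2][O:6]1`. Each pairing comes as an endo and an exo path, which gives four paths: exo meta, endo para, endo meta and exo para.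

From the structures alone, the forecaster reasoned that the cyclopropyl group would act as a donor and push electron density toward C2. The forecaster judged C8 to be the electrophilic end of the aldehyde and O6 its nucleophilic end. The best match should therefore be C8 with C2 and O6 with C4, the meta pairing. The para pairing would send C8 to C4, and the forecaster thought that this mismatch of polarity would raise the barrier. On endo against exo, the forecaster argued that the fluoromethyl group would offer no useful overlap over the diene. The exo path was expected to lie below the endo path in each pairing, with that gap smaller than the gap between the pairings.

Unless something else is named, an energy here is an electronic energy at ωB97M-V/def2-TZVP on geometries from B3LYP-D3(BJ)/def2-SVP in the gas phase and a barrier is counted from the separated molecules. The blind forecast that the barriers would rise in the order the exo meta path, the endo meta path, the exo para path and the endo para path does not hold: in rising order of the barrier in electronic energy above the separated molecules at ωB97M-V/def2-TZVP//B3LYP-D3(BJ)/def2-SVP in the gas phase: the endo meta path, 18.9 kcal/mol; the exo meta path, 20.8 kcal/mol; the endo para path, 22.8 kcal/mol; the exo para path, 24.6 kcal/mol.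

Each of these barriers belongs to a transition state in which the reacting atoms form a ring of six atoms. To follow the new bonds there, note that bond orders are Wiberg bond orders in the IAO basis, at B3LYP-D3(BJ)/def2-SVP. Take the exo meta path, where C2-C8 and C4-O6 are the new bonds. C2-C8 has made 51% of its change in bond order at the transition state of the exo meta path, and C4-O6 has made 27% of its change in bond order. On the endo para path the new bonds are C4-C8 and C2-O6. C4-C8 has made 47% of its change in bond order at the transition state of the endo para path, and C2-O6 has made 35% of its change in bond order. The endo meta path joins C2 to C8 and C4 to O6 again. C2-C8 has made 50% of its change in bond order at the transition state of the endo meta path, and C4-O6 has made 30% of its change in bond order. The exo para path joins C4 to C8 and C2 to O6 again. C4-C8 has made 46% of its change in bond order at the transition state of the exo para path, and C2-O6 has made 35% of its change in bond order. The new bonds can also be read as a pair. The two forming bonds have made 40% of their change in bond order on average at the transition state of the endo meta path, and the two forming bonds have made 40% of their change in bond order on average at the transition state of the exo para path.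

Now the two meta paths side by side. The endo meta path is favoured over the exo meta path, of the paths computed. In numbers, the barrier in electronic energy above the separated molecules at ωB97M-V/def2-TZVP//B3LYP-D3(BJ)/def2-SVP in the gas phase of the exo meta path lies 1.9 kcal/mol above that of the endo meta path. For the para paths, the barrier in electronic energy above the separated molecules at ωB97M-V/def2-TZVP//B3LYP-D3(BJ)/def2-SVP in the gas phase of the endo para path lies 3.9 kcal/mol above that of the endo meta path. The remaining path completes the comparison: the barrier in electronic energy above the separated molecules at ωB97M-V/def2-TZVP//B3LYP-D3(BJ)/def2-SVP in the gas phase of the exo para path lies 5.7 kcal/mol above that of the endo meta path.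

What sets the transition states apart? How evenly do the two new bonds grow at each one? In rising order of the synchronicity at the transition state: the exo meta path, 0.70, and the endo meta path, 0.74, about the same; the endo para path, 0.86, and the exo para path, 0.86, about the same. Within the meta pairing the two kinds of bond can be ranked. At the transition state of the exo meta path, C2-C8 is further along than C4-O6, and at the transition state of the endo meta path, C4-O6 is less advanced than C2-C8. Where along its path does each transition state stand? The transition state of the endo meta path is early, and the transition state of the exo meta path is early. For the para pairing, the transition state of the exo para path is central, and the transition state of the endo para path is central.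

Now the products. In rising order of the reaction energy in electronic energy between the separate, relaxed molecules of the two sides at ωB97M-V/def2-TZVP//B3LYP-D3(BJ)/def2-SVP in the gas phase: the exo meta path, -31.1 kcal/mol, and the endo meta path, -30.8 kcal/mol, and the endo para path, -30.6 kcal/mol, and the exo para path, -30.6 kcal/mol, about the same.

A second set of barriers comes from the level used for the geometries. The meta paths show a barrier of 12.6 kcal/mol in electronic energy above the separated molecules at B3LYP-D3(BJ)/def2-SVP in the gas phase on the endo meta path and a barrier of 14.4 kcal/mol in electronic energy above the separated molecules at B3LYP-D3(BJ)/def2-SVP in the gas phase on the exo meta path. The para paths show a barrier of 16.1 kcal/mol in electronic energy above the separated molecules at B3LYP-D3(BJ)/def2-SVP in the gas phase on the endo para path and a barrier of 17.8 kcal/mol in electronic energy above the separated molecules at B3LYP-D3(BJ)/def2-SVP in the gas phase on the exo para path.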